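Two bonds have to be made and two broken in `CO[NH2+:2]/[C:3](=C/C(C)(C)C)[O-:6].[OH2:9]>>CO[NH:2]/[C:3](=C/C(C)(C)C)[OH:6].[OH2:9]`: H2-O9 and O6-H9 form, H2-N2 and O9-H9 break. As drawn, from left to right, this step is a proton transfer step of an addition of a nitrogen nucleophile to a heterocumulene (the proton moves in the zwitterion over one relay molecule). On the left stands `CO[NH2+:2]/[C:3]([O-:6])=C/C(C)(C)C`, in which N2 carries a formal positive charge and is bonded to the methoxy oxygen, to C3 and to two hydrogens, one of them H2. O6 is bonded to C3 and carries the formal negative charge. C3 also holds a double bond to the carbon that bears the tert-butyl group. The relay partner is the water molecule `[OH2:9]`, whose O9 holds H9. H2 has to pass from N2 to O9, and H9 from O9 to O6. On the right, the water molecule `[OH2:9]` holds the former H2 on O9. The other product, `CO[NH:2]/[C:3]([OH:6])=C/C(C)(C)C`, carries no formal charge: N2 retains one hydrogen, and O6 holds the former H9 as a hydroxyl group on C3. The methoxy group and the tert-butyl group are bonded the same way on both sides of the arrow, and no bond to carbon appears among those drawn as forming or breaking.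

Unless something else is named, barriers are counted from the complex of the two partners and given in electronic energy, in a conductor-like polarizable continuum model of water, at B3LYP-D3(BJ)/ma-def2-SVP (with p functions on hydrogen); the geometries were optimised in that medium too. Here by bond order is meant the Wiberg bond order in the IAO basis. The atoms to watch along the path are H2 and H9, and the four bonds at them: the point at 6% of the stretch of the path in which the bonds change has an electronic energy at B3LYP-D3(BJ)/ma-def2-SVP (with p functions on hydrogen) in a conductor-like polarizable continuum model of water of 1.2 kcal/mol above the complex of the two partners, with 1.71 Å for H2-O9 (bond order 0.13), 1.59 Å for O6-H9 (0.17), 1.05 Å for H2-N2 (0.75), 1.01 Å for O9-H9 (0.70). Where on the path does the transition state lie? The transition state comes at 42% of the stretch of the path in which the bonds change. How high does it stand above the complex of the two partners? The calculation gives a barrier that comes to 7.8 kcal/mol in electronic energy above the complex of the two partners at B3LYP-D3(BJ)/ma-def2-SVP (with p functions on hydrogen) in a conductor-like polarizable continuum model of water. Beside it stands a barrier that comes to 9.3 kcal/mol in electronic energy above the complex of the two partners at ωB97M-V/def2-TZVP//B3LYP-D3(BJ)/ma-def2-SVP (with p functions on hydrogen) in a conductor-like polarizable continuum model of water. How far have the four bonds come at that saddle point? The four forming and breaking bonds have made 43% of their change in bond order at the transition state, on average: by that measure (under 40% early, over 60% late) it is central; where it lies on the way, in per cent of the stretch, is another measure. Do H2-O9 and H2-N2, the two bonds at H2, change together or one after the other? Along the path H2-O9 and H2-N2 change together. At the transition state, H2-O9 and H2-N2 are about equally far along. How far along the stretch are the two bonds at H9 half changed? O6-H9 is half changed at 40% of the stretch of the path in which the bonds change, and O9-H9 is half changed at 41% of that stretch. Along the path the bonds change in one stage.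

The remaining point brings the view back to the former H2 on O9 and the former H9 on O6: the point at 77% of the stretch of the path in which the bonds change has an electronic energy at B3LYP-D3(BJ)/ma-def2-SVP (with p functions on hydrogen) in a conductor-like polarizable continuum model of water of 4.2 kcal/mol below the complex of the two partners, with 1.00 Å for H2-O9 (bond order 0.70), 1.00 Å for O6-H9 (0.69), 1.66 Å for H2-N2 (0.17), 1.58 Å for O9-H9 (0.17). At 77% of that stretch the path is not yet at its end: the energy there lies 3.3 kcal/mol above the minimum at the product end of the path. The step has a reaction energy of -7.5 kcal/mol in electronic energy between the minima at the two ends of the path at B3LYP-D3(BJ)/ma-def2-SVP (with p functions on hydrogen) in a conductor-like polarizable continuum model of water.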